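In `CC[C:8]#[N+:4][CH2-:7].CCC/[CH:6]=[CH:1]/C>>CCC[C@H:6]1[CH2:7][N:4]=[C:8](CC)[C@@H:1]1C`, C8 carries an ethyl group and is joined to N4, which bears the formal positive charge. On the other side of N4 stands C7, a methylene end with the formal negative charge. In the alkene, C1 carries a methyl group and C6 a propyl group.

Which bonds change? Two bonds form, C8-C1 and C7-C6, while C1-C6 drops to a single bond and C8-N4 drops from a triple to a double bond. The product has a five-membered ring of four carbons and one nitrogen.

The step drawn here, read from left to right, is a 1,3-dipolar cycloaddition of a nitrile ylide to an alkene.

How high should the barrier be? The forecaster reasoned that the ylide would bend at small cost and that its frontier orbitals would lie high. It expected no electronic help from the alkene. It also expected the alkyl groups on C1 and C6 and the ethyl group on C8 to push the barrier up somewhat.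

And how much energy should the step release? The forecaster reasoned that two strong new sigma bonds would outweigh the weak alkene pi bond and the charge-separated ylide given up. It expected a strong release of energy.

Now the climb itself. Throughout, unless the sentence names something else, read every energy as electronic energy at ωB97M-V/def2-TZVP on geometries from B3LYP-D3(BJ)/def2-SVP in the gas phase and every barrier as measured from the separated molecules. The calculation gives a barrier of 8.6 kcal/mol above the separated molecules, in electronic energy at ωB97M-V/def2-TZVP//B3LYP-D3(BJ)/def2-SVP in the gas phase. The blind forecast of 11.0 kcal/mol for the barrier in electronic energy above the separated molecules at ωB97M-V/def2-TZVP//B3LYP-D3(BJ)/def2-SVP in the gas phase was 2.4 kcal/mol too high.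

From where is the climb counted? The two partners also form a complex, which offers a second zero, and from it the calculation has a barrier of 12.4 kcal/mol above the complex of the two partners, in electronic energy at ωB97M-V/def2-TZVP//B3LYP-D3(BJ)/def2-SVP in the gas phase. Counted from the complex of the two partners the barrier in electronic energy at B3LYP-D3(BJ)/def2-SVP in the gas phase is 4.8 kcal/mol higher than counted from the separated molecules. One caution: in a basis of this size each partner borrows the other's basis functions once the two are close, which lowers the complex and the transition state by a few kcal/mol against the separated molecules (basis-set superposition).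

What happens to the barrier when the method changes? Keeping the structures of the saddle point and of the minima on both sides as B3LYP-D3(BJ)/def2-SVP gave them, the barrier in electronic energy above the separated molecules in the gas phase is 5.8 kcal/mol at B3LYP-D3(BJ)/def2-SVP, 4.7 kcal/mol at B3LYP-D3(BJ)/6-31G(d), 7.6 kcal/mol at B3LYP-D3(BJ)/def2-TZVP, 8.6 kcal/mol at ωB97X-D/6-311+G(d,p) and 8.6 kcal/mol at ωB97M-V/def2-TZVP.

Each of these can be set against the level of the geometries. Keeping the functional and changing the basis, with B3LYP-D3(BJ)/def2-SVP as the reference, B3LYP-D3(BJ)/6-31G(d)//B3LYP-D3(BJ)/def2-SVP gives a barrier, counted from the separated molecules, that is 1.1 kcal/mol lower, in electronic energy in the gas phase. A second basis under that functional comes next: with B3LYP-D3(BJ)/def2-SVP as the reference, B3LYP-D3(BJ)/def2-TZVP//B3LYP-D3(BJ)/def2-SVP gives a barrier, counted from the separated molecules, that is 1.8 kcal/mol higher, in electronic energy in the gas phase. Changing the functional as well, with B3LYP-D3(BJ)/def2-SVP as the reference, ωB97X-D/6-311+G(d,p)//B3LYP-D3(BJ)/def2-SVP gives a barrier, counted from the separated molecules, that is 2.8 kcal/mol higher, in electronic energy in the gas phase.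

Where does the step lead? The calculation finds a reaction energy of -76.8 kcal/mol between the separate, relaxed molecules of the two sides, in electronic energy at ωB97M-V/def2-TZVP//B3LYP-D3(BJ)/def2-SVP in the gas phase. The blind forecast of -58.0 kcal/mol for the reaction energy in electronic energy between the separate, relaxed molecules of the two sides at ωB97M-V/def2-TZVP//B3LYP-D3(BJ)/def2-SVP in the gas phase was 18.8 kcal/mol too high. The path shows a reaction energy of -73.0 kcal/mol between the minima at the two ends of the path, in electronic energy at ωB97M-V/def2-TZVP//B3LYP-D3(BJ)/def2-SVP in the gas phase. The geometry's own method yields a reaction energy of -65.0 kcal/mol between the minima at the two ends of the path, in electronic energy at B3LYP-D3(BJ)/def2-SVP in the gas phase.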